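`Clc1cccc(-c2ccc([CH:10]=[O:6])o2)c1.O=[C:5]([C@@H]1CCC[N:11]1[C:7]1=[CH:4]CCCC1)[OH:1]`

The aldehyde carbon C10 carries O6 and one hydrogen, and it sits directly on a furan ring. The far side of that furan bears a benzene ring with one chlorine. The partner is a six-membered carbon ring with one double bond, C7-C4. C4 bears one hydrogen, and C7 carries the nitrogen N11 of a proline ring. On the proline carbon next to N11 sits the acid group, with carbon C5 and the hydrogen H1 on O1. OrbMol v2, a neural network potential, gave the numbers.

The step as drawn is `Clc1cccc(-c2ccc([CH:10]=[O:6])o2)c1.O=[C:5]([C@@H]1CCC[N:11]1[C:7]1=[CH:4]CCCC1)[OH:1]>>O=[C:5]([C@@H]1CCC/[N+:11]1=[C:7]1/CCCC[C@H:4]1[C@@H:10](c1ccc(-c2cccc(Cl)c2)o1)[OH:6])[O-:1]`

The reaction is an addition of a proline enamine to an aldehyde.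

The drawings show what has to change. In the product C10-C4 is a new bond, O6-H1 is a new bond, and H1-O1 is lost. C7-C4 drops to a single bond, N11-C7 rises to a double bond, and O6-C10 drops to a single bond. N11 carries a formal plus charge in the product, and O1 carries a formal minus charge.

How hard should that be? The forecaster reasoned that the acid and the aldehyde oxygen would attract each other strongly ahead of the saddle point. It thought that contact between the large ring systems would add to that attraction. It judged that this attraction would offset the intrinsic barrier. The forecaster also reasoned that the furan ring would make the aldehyde less electrophilic than a simple aliphatic one. It concluded that a positive barrier would remain.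

For the product, the forecaster expected a gain from trading the carbonyl pi bond for a carbon-carbon sigma bond. It reasoned that separating charge would be costly. It thought that attraction between the neighbouring charged centres would recover much of that cost. The forecaster also expected the furan conjugation with the carbonyl group to be lost. It concluded that the step would be downhill overall.

Now for the energies of this step.

Numbers mean electronic energy, gas phase, with barriers from the separated molecules, save where noted.

For the saddle point the calculation finds a -0.8 kcal/mol barrier above the separated molecules, in electronic energy. Only one starting conformer was followed. The energy of the saddle point was lowered by three tenths of a kcal/mol, a correction fitted to DFT for this class.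

Counted from the complex of the two partners the barrier in electronic energy is 14.3 kcal/mol higher than counted from the separated molecules.

The same saddle point also carries a 13.5 kcal/mol barrier above the complex of the two partners, in electronic energy.

The separated molecules first bind to the complex; the saddle point lies above that complex and below the separated molecules: hence the minus sign.

The blind forecast of 5.0 kcal/mol for the barrier in electronic energy above the separated molecules proved 5.8 kcal/mol too high.

The kind of energy matters as well. The treatment of low modes after Grimme gives each vibration an entropy between that of a harmonic oscillator and that of a free rotor, the softer the vibration the closer to the rotor, while zero-point energy and enthalpy stay harmonic. With that treatment the saddle point has a 15.4 kcal/mol barrier above the separated molecules, in free energy (Grimme, 1 atm).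

The barrier, counted from the separated molecules, rises by 16.2 kcal/mol when free energy (Grimme, 1 atm) takes the place of electronic energy.

A change of standard state gives a 13.5 kcal/mol barrier above the separated molecules, in free energy (Grimme, 1 M).

What remains is where the step leads.

The step has a 2.2 kcal/mol reaction energy between the minima at the two ends of the path, in electronic energy.

It also has a -12.1 kcal/mol reaction energy between the separate, relaxed molecules of the two sides, in electronic energy.

The blind forecast of -3.0 kcal/mol for the reaction energy in electronic energy between the separate, relaxed molecules of the two sides proved 9.1 kcal/mol too high. The potential was fitted to ωB97M-V/def2-TZVPD.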